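I start with the drawing: `Clc1ccccc1S[C:1]([O:2][CH2:5][CH:8]=[CH2:7])=[S:3]>>Clc1ccccc1S[C:1](=[O:2])[S:3][CH2:7][CH:8]=[CH2:5]`. C1 has three neighbours: O2, S3 and a second sulfur, which bears a benzene ring with a chlorine on it. S3 is doubly bonded to C1 on the left. O2 carries a three-carbon chain: C5 is a methylene group, C8 bears one hydrogen, and C7 is a methylene end. The chain's double bond joins C8 and C7.

Now the right side. S3 holds C7, O2 is doubly bonded to C1, and the chain's double bond joins C5 and C8. So one bond forms, S3-C7, and one breaks, O2-C5. C1-O2 rises to a double bond, and S3-C1 drops to a single bond. I count the reacting atoms: S3, C1, O2, C5, C8 and C7 make a ring of six, and the transition state has the boat shape. The step drawn here, read from left to right, is a concerted [3,3] rearrangement of an O-allylic thiono compound to the S-allylic thiolo compound.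

I have three questions. How long are the two bonds at the transition state? How far has each one come? Where does the transition state lie between the two ends?

I take the lengths now. The optimised structure has S3-C7 at 2.65 Å and O2-C5 at 1.89 Å at the transition state. For scale, I set the ends of the path beside them: O2-C5 at 1.45 Å at the reactant end of the path, and S3-C7 at 1.85 Å at the product end of the path.

Next, progress. By bond order is meant the Wiberg bond order in the IAO basis, by charge the IAO charge. S3-C7 has made 27% of its change in bond order at the transition state. O2-C5 has made 51% of its change in bond order. Along the path S3-C7 lags behind O2-C5. On average the two forming and breaking bonds stand at 39% of their change in bond order at the transition state, and this is an early transition state.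

Does O2 carry extra charge as its bond to C5 stretches? I compare O2 with a charge of -0.29 e at the reactant end of the path with O2 with a charge of -0.38 e at the transition state.

The path runs in one stage. I turn to the energy now. The level here is B3LYP-D3(BJ)/def2-SVP in the gas phase and the kind of energy free energy (low modes after Grimme, 1 M), save where another is named; a barrier is measured from the minimum at the reactant end of the path.

How high is the climb? The calculation gives a barrier above the minimum at the reactant end of the path, in free energy (low modes after Grimme, 1 M) at B3LYP-D3(BJ)/def2-SVP in the gas phase that comes to 22.4 kcal/mol.

Where does the step end? I close the path with a reaction energy between the minima at the two ends of the path, in free energy (low modes after Grimme, 1 M) at B3LYP-D3(BJ)/def2-SVP in the gas phase that comes to -14.2 kcal/mol.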